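Start with the part that moves: in each molecule a carbonyl carbon is bonded to a ring nitrogen, and the same carbonyl carbon also holds an aromatic ring. OrbMol v2 (a neural network potential) supplied both energies and geometries.

Here is case A: `O=C(Nc1ccc(OC(F)(F)F)cc1)N1CCC2(CC1)CC[CH2:4][N:1]([C:3]([c:5]1c(F)cccc1F)=[O:6])[CH2:2]2`. C3 carries O6 and the aromatic carbon C5, and N1 sits in a six-membered ring through C2 and C4. The phenyl ring at C5 has a fluorine on each carbon beside C5. On the nitrogen side, C2 leads to the spiro carbon shared with a second piperidine ring, while C4 leads to an ordinary methylene, which makes the two ring neighbours of N1 different from each other.

Here is case B: `Cc1cc2c(ncn2C2(C)[CH2:8][N:9]([C:11](=[O:7])[c:10]3ccn(CC4CCN([C@H]5C=CCCCC5)CC4)c3)[CH2:12]2)c(N)n1`. C11 carries O7 and C10, a carbon of a pyrrole ring, and N9 sits in a four-membered azetidine ring through C8 and C12. Both C8 and C12 lead to one ring carbon, which holds a methyl group and a fused pair of aromatic rings.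

Alike at the axis: a carbonyl oxygen, an aromatic carbon, and two ring methylenes on the nitrogen. Different at the axis: a six-membered ring against a four-membered ring on the nitrogen, and a fluorinated phenyl ring against a pyrrole ring with hydrogens on both carbons beside C10. The step, each time, is a rotation about the carbon-nitrogen bond in a tertiary amide.

Case A goes first, atoms before energies. C4 and C2 of case A trade places: C4 is on the side of O6 before the turn, C2 after the turn. The group joined through C3-C5 of case A turns as well. C3-N1 of case A moves from 1.36 Å through 1.43 Å in the transition state to 1.35 Å. Numbers mean gas-phase electronic energy, counted from the starting form. The turn goes over a saddle point 18.0 kcal/mol above the start for case A. A single starting conformer stands behind each barrier. The end minus the start of case A is 0.0 kcal/mol, too little to call one the lower. OrbMol v2 stands in for ωB97M-V/def2-TZVPD.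

Now case B, read in the same order. Before the turn C12 of case B stands on the side of O7, and after the turn C8 does. C11-C10 of case B turns as well on the way. C11-N9 of case B is 1.37 Å before the turn, 1.44 Å at the saddle point and 1.37 Å after the turn. The turn here crosses a 12.6 kcal/mol barrier for case B. The end of case B lies at 0.2 kcal/mol against the start, which counts as level. Case B passes over a barrier 5.4 kcal/mol lower than that of case A.

Keep the far ends in view as well: case A carries a urea leading to a phenyl ring with a trifluoromethoxy group, and case B carries an amino group on its fused rings, plus a piperidine with a cycloheptenyl ring on the pyrrole nitrogen's side chain. These molecules differ in more than the groups beside the axis. One note on the paths before closing these notes. A single saddle point was located per molecule, and others may exist.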